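Which bonds change in `C[CH:9](CC(O)O)[CH:4](O)[OH:6]>>O[CH:4]=[O:6].C[CH2:9]CC(O)O`, and what barrier belongs to this step in two kinds of calculation?

C9-H6 has to be made, and O6-H6 and C4-C9 have to be broken. What is called its class here: steps of two public data sets, computed anew, whose bonds form, break and change in order between the same elements and in the same pattern as this one's.

The reactant `C[CH:9](CC(O)O)[CH:4](O)[OH:6]` is an open chain of four carbon atoms with a methyl branch, and each end of the chain carries two hydroxyl groups on one carbon. C4 is one of these ends: it bears a hydrogen, a hydroxyl group, the hydroxyl group made up of O6 and H6, and C9. C9 is the neighbouring chain carbon: it bears a hydrogen, the methyl branch, C4, and a methylene group that leads to the far end of the chain. H6 sits on oxygen in the reactant and ends on carbon. The methyl branch, the methylene group and the far carbon with its two hydroxyl groups take no part in the bonds that change. Every species as drawn is neutral, and one reactant molecule gives two product molecules.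

At the saddle point the reacting atoms C4, O6, H6 and C9 form a ring of four atoms. C4-O6 rises to a double bond. The product `[O:6]=[CH:4]O` is formic acid, in which C4 now bears the doubly bonded O6, its hydroxyl group and its hydrogen. In the product `C[CH2:9]CC(O)O`, C9 now bears the former H6 where C4 stood, and the former methyl branch is the end of a straight chain of four carbon atoms.

Both barriers are electronic energies in the gas phase, counted from the minimum at the reactant end of the path, on geometries from B3LYP-D3(BJ)/def2-SVP. This step's barrier is 76.5 kcal/mol at M06-2X/def2-TZVP and 75.9 kcal/mol at ωB97M-V/def2-TZVP: it moves by -0.6 kcal/mol. For that change the class's median is -0.3 kcal/mol over 194 steps computed alike; eight of ten lie between -1.2 kcal/mol and 0.0 kcal/mol; this step lies inside that span. Between M06-2X/def2-TZVP and ωB97M-V/def2-TZVP the class's median move is small, -0.3 kcal/mol: on a next step of this class computed alike it is the allowance that counts: 0.9 kcal/mol around the barrier at M06-2X/def2-TZVP with the median added, as in eight of ten or more of these steps. On this step itself 76.5 kcal/mol with the median added gives 76.2 kcal/mol, 0.3 kcal/mol from the 75.9 kcal/mol at ωB97M-V/def2-TZVP: within that allowance; without the median added the miss is 0.6 kcal/mol; this step is itself among the 194 steps counted.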